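Start with what is on the paper. The diene is `C1CC12[CH:3]=[CH:6][CH:4]=[CH:1]2`, a cyclopentadiene whose ring carbon between C1 and C3 is also a corner of a cyclopropane. C1 and C3, the two ends of the diene, both sit next to that spiro carbon, and the cyclopropane stands right beside the reacting atoms. The other partner is the aldehyde `c1cc(C[CH:7]=[O:5])co1`. Its carbonyl carbon C7 carries one hydrogen and a methylene group, and that methylene links it to a furan ring. O5 is the carbonyl oxygen and has no substituent at all.

Put the two together and the drawn reaction is `C1CC12[CH:3]=[CH:6][CH:4]=[CH:1]2.c1cc(C[CH:7]=[O:5])co1>>c1cc(C[C@H:7]2[C@@H:3]3C4(CC4)[C@@H:1]([CH:4]=[CH:6]3)[O:5]2)co1`. Two new bonds form, C3-C7 and C1-O5. C7-O5 drops to a single bond, C3-C6 and C4-C1 drop to single bonds, and C6-C4 rises to a double bond. As drawn, nothing changes in the furan ring or the cyclopropane. The fork here lies in the name of the path and in the product's stereochemistry, with the same bonds made on both routes. The endo path ends at `C1=C[C@H]2O[C@@H](Cc3ccoc3)[C@@H]1C21CC1` and the exo path ends at `C1=C[C@H]2[C@H](Cc3ccoc3)O[C@@H]1C21CC1`. In each transition state the reacting atoms form a ring of six atoms.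

The forecaster reasoned that the furylmethyl group would bring no electronic preference for either approach. The forecaster thought that the two cyclopropane methylenes would stand in the way of that group on the exo approach; it reasoned that the small aldehyde hydrogen could lie by the bridge at small cost on the endo approach. The forecaster expected that the endo transition state would lie below the exo one. It guessed the width of that gap as well.

Unless something else is named, an energy here is an electronic energy at ωB97M-V/def2-TZVP on geometries from B3LYP-D3(BJ)/def2-SVP in the gas phase and a barrier is counted from the separated molecules. On the two barriers: the blind forecast that the endo path would have the lower barrier holds: the barrier in electronic energy above the separated molecules at ωB97M-V/def2-TZVP//B3LYP-D3(BJ)/def2-SVP in the gas phase on the endo path, 21.2 kcal/mol, is lower than that on the exo path, 23.8 kcal/mol. For the size of the gap, the blind forecast of 1.2 kcal/mol for the gap by which the endo path would lie below the other, both barriers taken in electronic energy above the separated molecules at ωB97M-V/def2-TZVP//B3LYP-D3(BJ)/def2-SVP in the gas phase, came out 1.4 kcal/mol too small, which counts as a hit.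

Written path against path, the barrier in electronic energy above the separated molecules at ωB97M-V/def2-TZVP//B3LYP-D3(BJ)/def2-SVP in the gas phase of the endo path lies 2.6 kcal/mol below that of the exo path. The endo path is favoured over the exo path, of the paths computed.

What do the two saddle points look like from the inside? By bond order is meant the Wiberg bond order in the IAO basis, by charge the IAO charge, at B3LYP-D3(BJ)/def2-SVP. Which of the two new bonds has come further at each saddle point? C3-C7 is further along than C1-O5 at the endo transition state. On the other path, at the exo transition state, C1-O5 is less advanced than C3-C7. As for the place along each route, the transition state is central in both paths. With the two saddle points laid side by side, the two paths are about the same in the share of its change in bond order that C3-C7 has made, the share of its change in bond order that C1-O5 has made, the charge on C3, the charge on C1, the charge on C7 and the charge on O5, all at the transition state.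

Next come the products of the two routes, where the reaction energy in electronic energy between the separate, relaxed molecules of the two sides at ωB97M-V/def2-TZVP//B3LYP-D3(BJ)/def2-SVP in the gas phase on the exo path, -8.4 kcal/mol, and that on the endo path, -8.9 kcal/mol, are about the same. One more pair of barriers is worth a look before leaving the two paths. Finally, the barrier in electronic energy above the separated molecules at B3LYP-D3(BJ)/def2-SVP in the gas phase on the exo path, 20.2 kcal/mol, is higher than that on the endo path, 17.9 kcal/mol.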